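Groups on the reacting atoms, straight off the drawing: `C/[N+:2]([CH2-:9])=[CH:4]\[C:8](C)=O.COCC[C:5]#[CH:3]>>COCC[C:5]1=[CH:3][C@H:4]([C:8](C)=O)[N:2](C)[CH2:9]1`. The step drawn here, read from left to right, is a 1,3-dipolar cycloaddition of an azomethine ylide to an alkyne.

The ylide is `[CH2-:9]/[N+:2](C)=[CH:4]/[C:8](C)=O`. N2 carries a methyl group and the formal positive charge, and it is bonded to both carbon ends. C9 is a methylene end with the formal negative charge; C4 has one hydrogen and an acetyl group attached through C8, and it is double-bonded to N2. The alkyne `[CH:3]#[C:5]CCOC` is terminal: C3 has a hydrogen, C5 a methoxyethyl chain. Two bonds form: C4-C3 joins the acetyl-bearing end of the ylide to the hydrogen-bearing alkyne carbon, and C9-C5 joins the methylene end to the chain-bearing carbon. C3-C5 is a triple bond in the alkyne and a double bond in the product `COCC[C:5]1=[CH:3][C@H:4]([C:8](C)=O)[N:2](C)[CH2:9]1`. The double bond on N2 becomes single, and the formal charges on N2 and C9 are gone. The product's five-membered ring runs N2, C9, C5, C3, C4; C4 is a stereocentre as drawn.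

Each barrier stands above the separated molecules; nothing was optimised in a solvent model: the gas-phase geometries are kept, and the energy in such a model is computed on them as they are; barriers are told in electronic energy, at B3LYP-D3(BJ)/def2-SVP. In the gas phase this step's barrier is 4.6 kcal/mol; in a conductor-like polarizable continuum model of toluene it is 6.0 kcal/mol: the change of medium shifts the barrier by +1.4 kcal/mol. In the class as counted, 208 steps, the median shift of the barrier is +1.5 kcal/mol; eight of ten lie between +1.0 kcal/mol and +1.8 kcal/mol; this step, itself counted, lies within that span. For a further step that belongs to this class, the estimate of the barrier in the conductor-like model of toluene is the value in the gas phase plus 1.5 kcal/mol, the margin being 0.5 kcal/mol (so far does the span reach from its median); the margin speaks of the shift alone and leaves open whether the continuum model is right. Taking this step as the case, 4.6 kcal/mol plus 1.5 kcal/mol is 6.1 kcal/mol; the barrier computed in the conductor-like model of toluene is 6.0 kcal/mol, a distance of 0.1 kcal/mol, inside the margin; with nothing added the gap would be 1.4 kcal/mol.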